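Which bonds change in the step `C[N+:3](C)([CH2:6][CH3:1])[CH-:5][c:7]1ccccc1Cl>>[CH2:1]=[CH2:6].C[N:3](C)[CH2:5][c:7]1ccccc1Cl`, and what margin belongs on a barrier of its kind?

The reactant is a single molecule with a formal positive charge on N3 and a formal negative charge on the adjacent carbon C5. N3 bears two methyl groups, C5 and the ethyl group, which is attached through its methylene carbon C6. The methyl carbon of that ethyl group is C1, and H1 is one of its three hydrogens. C5 bears one hydrogen and the ring carbon C7. C7 belongs to a six-membered benzene ring, and a chlorine sits on the ring carbon next to C7.

The step drawn here, read from left to right, is an alpha',beta elimination of a free ammonium ylide over five centres, the ylide carbon taking the beta hydrogen, giving an alkene and a tertiary amine.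

Three drawn bonds are involved: H1-C1 breaks, C6-N3 breaks and H1-C5 forms. C1-C6 rises to a double bond, and this bond is what is new in the alkene, where C1 and C6 are each a methylene end. The other product is the tertiary amine, which is neutral. Its nitrogen N3 now bears three carbon groups, and C5 is now a methylene carbon with the former H1 as its second hydrogen, with no formal charge on either atom.

Harmonic frequencies, geometries and energies all come from B3LYP-D3(BJ)/def2-SVP; an ideal gas, 1 atm, 298.15 K; both barriers are heights above the reactant at its lowest located minimum; throughout this class one molecule passes through the saddle point. From electronic to Gibbs free energy a barrier adds three changes: zero-point energy, thermal enthalpy, and entropy times minus the temperature. The electronic barrier of this step, 9.9 kcal/mol, becomes 6.8 kcal/mol in free energy: the correction amounts to -3.1 kcal/mol. 35 steps counted for the class: a median correction of -2.9 kcal/mol, four in five between -4.2 kcal/mol and -1.5 kcal/mol; this step's correction lies inside that range. Taking 2.9 kcal/mol off the electronic barrier of each of these steps gave the one in free energy to within 1.4 kcal/mol in at least four cases in five: the margin to keep. What the median correction gives here, 7.0 kcal/mol, misses the computed 6.8 kcal/mol by 0.2 kcal/mol: inside the margin. On the same geometries the more reliable ωB97M-V/def2-TZVP gives this step an electronic barrier of 19.8 kcal/mol.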